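Two bonds have to be made in `c1csc([C:4]#[N+:8][O-:5])c1.CNC(=O)[CH:7]=[CH2:9]>>CNC(=O)[C@@H:7]1[C:4](c2cccs2)=[N:8][O:5][CH2:9]1`: C4-C7 and O5-C9. Nothing is drawn as broken outright. C4-N8 is drawn triple on the left and double on the right, and C7-C9 drops to a single bond. The step drawn here, read from left to right, is a 1,3-dipolar cycloaddition of a nitrile oxide to an alkene.

Reading the drawing: on the left C4 carries the thiophene ring, N8 carries a formal plus charge and O5 a formal minus charge. On the other partner C7 carries the amide group and C9 is the methylene end. On the right C7, C4, N8, O5 and C9 make a five-membered ring, and the formal charges are gone.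

The saddle point and the minima on both sides were optimised at B3LYP-D3(BJ)/def2-SVP, and every other level here is a single point on those geometries. At the saddle point the amide carbonyl group is s-trans to the reacting C7-C9 double bond, and the reacting atoms form a ring of five atoms.

Open questions for later me: how high does this saddle point lie above the separated molecules? How far does that number differ from level to level on those geometries? And what happens to the reaction energy?

What follows is electronic energy at B3LYP-D3(BJ)/def2-SVP in the gas phase, with each barrier counted from the separated molecules, wherever nothing else is named. For the geometry's own level the calculation gives a barrier that comes to 5.0 kcal/mol in electronic energy above the separated molecules at B3LYP-D3(BJ)/def2-SVP in the gas phase. Across the whole step the computed figure is a reaction energy of -44.8 kcal/mol in electronic energy between the separate, relaxed molecules of the two sides at B3LYP-D3(BJ)/def2-SVP in the gas phase.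

Basis set next. B3LYP-D3(BJ)/def2-TZVP keeps the functional of the geometry's level and swaps the basis set. This single point gives a barrier that comes to 8.1 kcal/mol in electronic energy above the separated molecules at B3LYP-D3(BJ)/def2-TZVP//B3LYP-D3(BJ)/def2-SVP in the gas phase. For the two sides of the step it has a reaction energy of -39.9 kcal/mol in electronic energy between the separate, relaxed molecules of the two sides at B3LYP-D3(BJ)/def2-TZVP//B3LYP-D3(BJ)/def2-SVP in the gas phase. With B3LYP-D3(BJ)/def2-SVP as the reference, B3LYP-D3(BJ)/def2-TZVP//B3LYP-D3(BJ)/def2-SVP gives a barrier, counted from the separated molecules, that is 3.1 kcal/mol higher, in electronic energy in the gas phase.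

Now B3LYP/6-31G(d). Its single point comes out with a barrier that comes to 11.7 kcal/mol in electronic energy above the separated molecules at B3LYP/6-31G(d)//B3LYP-D3(BJ)/def2-SVP in the gas phase. The step as a whole carries a reaction energy of -40.7 kcal/mol in electronic energy between the separate, relaxed molecules of the two sides at B3LYP/6-31G(d)//B3LYP-D3(BJ)/def2-SVP in the gas phase. With B3LYP-D3(BJ)/def2-SVP as the reference, B3LYP/6-31G(d)//B3LYP-D3(BJ)/def2-SVP gives a barrier, counted from the separated molecules, that is 6.7 kcal/mol higher, in electronic energy in the gas phase.

The last two levels bring other functionals. The first of them gives the saddle point a barrier that comes to 9.6 kcal/mol in electronic energy above the separated molecules at ωB97M-V/def2-TZVP//B3LYP-D3(BJ)/def2-SVP in the gas phase. Both ends of the step are separated by a reaction energy of -51.4 kcal/mol in electronic energy between the separate, relaxed molecules of the two sides at ωB97M-V/def2-TZVP//B3LYP-D3(BJ)/def2-SVP in the gas phase. With B3LYP-D3(BJ)/def2-SVP as the reference, ωB97M-V/def2-TZVP//B3LYP-D3(BJ)/def2-SVP gives a barrier, counted from the separated molecules, that is 4.6 kcal/mol higher, in electronic energy in the gas phase.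

Finally ωB97X-D/6-311+G(d,p). The same saddle point now shows a barrier that comes to 10.4 kcal/mol in electronic energy above the separated molecules at ωB97X-D/6-311+G(d,p)//B3LYP-D3(BJ)/def2-SVP in the gas phase. The step comes with a reaction energy of -48.2 kcal/mol in electronic energy between the separate, relaxed molecules of the two sides at ωB97X-D/6-311+G(d,p)//B3LYP-D3(BJ)/def2-SVP in the gas phase. With B3LYP-D3(BJ)/def2-SVP as the reference, ωB97X-D/6-311+G(d,p)//B3LYP-D3(BJ)/def2-SVP gives a barrier, counted from the separated molecules, that is 5.4 kcal/mol higher, in electronic energy in the gas phase.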